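`COc1ccccc1[SiH2:8][N:7](C)[C:2](C)=[O:6]`

A: Start from the left-hand structure. Si8 carries two hydrogens and a benzene ring, and the ring carbon next to the one on silicon bears a methoxy group. N7 is bonded to Si8, to a methyl group and to C2. C2 carries a second methyl group and is double-bonded to O6.

B: And the chain between silicon and oxygen?

A: It runs Si8, N7, C2, O6.

B: Write the step out.

A: The step as drawn is `COc1ccccc1[SiH2:8][N:7](C)[C:2](C)=[O:6]>>COc1ccccc1[SiH2:8][O:6]/[C:2](C)=[N:7]/C`.

B: Which bonds change?

A: Si8-O6 forms and Si8-N7 breaks. N7-C2 rises to a double bond, and C2-O6 drops to a single bond. The methyl groups and the ring stay where they are.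

A: The step drawn here, read from left to right, is a 1,3-shift of a silyl group from nitrogen to oxygen.

B: What is open, then? How high is the saddle point between these two structures? And how far does that number differ from level to level?

A: The saddle point and the minima on both sides were optimised at B3LYP-D3(BJ)/def2-SVP in the gas phase, and each other level is a single point on those geometries. What follows is electronic energy at B3LYP-D3(BJ)/def2-SVP in the gas phase, with each barrier counted from the reactant at its lowest located minimum, wherever nothing else is named.

B: Take the shifts before any barrier. Which level comes first?

A: The one on the same basis set. Set against B3LYP-D3(BJ)/def2-SVP, B3LYP/def2-SVP//B3LYP-D3(BJ)/def2-SVP moves the barrier, counted from the reactant at its lowest located minimum, by 0.9 kcal/mol: the two values count as about the same; both barriers are in electronic energy in the gas phase.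

B: And the next basis set?

A: Set against B3LYP-D3(BJ)/def2-SVP, B3LYP-D3(BJ)/def2-TZVP//B3LYP-D3(BJ)/def2-SVP moves the barrier, counted from the reactant at its lowest located minimum, by 0.5 kcal/mol: the two values count as about the same; both barriers are in electronic energy in the gas phase.

B: A different functional on the first basis set?

A: Set against B3LYP-D3(BJ)/def2-SVP, PBE0-D3(BJ)/def2-SVP//B3LYP-D3(BJ)/def2-SVP lowers the barrier, counted from the reactant at its lowest located minimum, by 2.0 kcal/mol; both barriers are in electronic energy in the gas phase.

B: And the last two levels?

A: They share a functional. Set against B3LYP-D3(BJ)/def2-SVP, ωB97X-D/6-311+G(d,p)//B3LYP-D3(BJ)/def2-SVP moves the barrier, counted from the reactant at its lowest located minimum, by 0.8 kcal/mol: the two values count as about the same; both barriers are in electronic energy in the gas phase. Set against B3LYP-D3(BJ)/def2-SVP, ωB97X-D/def2-SVP//B3LYP-D3(BJ)/def2-SVP moves the barrier, counted from the reactant at its lowest located minimum, by 0.4 kcal/mol: the two values count as about the same; both barriers are in electronic energy in the gas phase.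

B: Now the barriers themselves, taken in that same order of levels.

A: Level after level on the same structures (the saddle point and the minima on both sides, from B3LYP-D3(BJ)/def2-SVP), the barrier in electronic energy above the reactant at its lowest located minimum in the gas phase reads 16.5 kcal/mol at B3LYP-D3(BJ)/def2-SVP, 15.6 kcal/mol at B3LYP/def2-SVP, 16.0 kcal/mol at B3LYP-D3(BJ)/def2-TZVP, 14.5 kcal/mol at PBE0-D3(BJ)/def2-SVP, 17.3 kcal/mol at ωB97X-D/6-311+G(d,p) and 16.1 kcal/mol at ωB97X-D/def2-SVP.

B: What of the reaction energies, between the two minima?

A: For the step as drawn, the calculation gives a reaction energy that comes to 6.4 kcal/mol in electronic energy between the reactant and the product, each at its lowest located minimum at B3LYP-D3(BJ)/def2-SVP in the gas phase. Beside that stands a reaction energy that comes to 4.7 kcal/mol in electronic energy between the reactant and the product, each at its lowest located minimum at B3LYP/def2-SVP//B3LYP-D3(BJ)/def2-SVP in the gas phase.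

B: And the remaining levels?

A: Next comes a reaction energy that comes to 4.9 kcal/mol in electronic energy between the reactant and the product, each at its lowest located minimum at B3LYP-D3(BJ)/def2-TZVP//B3LYP-D3(BJ)/def2-SVP in the gas phase. After it stands a reaction energy that comes to 7.4 kcal/mol in electronic energy between the reactant and the product, each at its lowest located minimum at PBE0-D3(BJ)/def2-SVP//B3LYP-D3(BJ)/def2-SVP in the gas phase. Then comes a reaction energy that comes to 8.1 kcal/mol in electronic energy between the reactant and the product, each at its lowest located minimum at ωB97X-D/6-311+G(d,p)//B3LYP-D3(BJ)/def2-SVP in the gas phase, and the last is a reaction energy that comes to 7.9 kcal/mol in electronic energy between the reactant and the product, each at its lowest located minimum at ωB97X-D/def2-SVP//B3LYP-D3(BJ)/def2-SVP in the gas phase.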